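I start with the drawing. Here is the step: `COc1cccc([N+:5](=[CH2:6])[CH-:1]/[CH:8]=[CH:3]/C)c1>>COc1cccc([N:5]2[CH2:6][C@H:3](C)[CH:8]=[CH:1]2)c1`. N5 carries three groups: the aryl ring, the methylene end C6, and C1. The aryl ring has a methoxy group meta to N5. N5 bears the formal plus charge, and C1 bears the formal minus charge. C1 has one hydrogen and is joined to C8. C8 is double-bonded to C3, and C3 carries the methyl group. So the methyl group sits right on one of the reacting atoms. C6 has two hydrogens and is joined to N5.

Now the right-hand side. The product as drawn holds a five-membered ring. I walk round it: N5, C6, C3, C8, C1, and back to N5. The aryl ring stays on N5, and the methyl group stays on C3. The formal charges are gone.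

I list what changes. C6-C3 forms. C1-C8 rises to a double bond. C8-C3 drops to a single bond. N5-C6 drops to a single bond.

As drawn, from left to right, this step is a 1,5-electrocyclisation of a C-vinyl azomethine ylide. Along the path the bonds change in one stage.

I want numbers along the path now, so I fix the convention. The setting, unless another is named: electronic energy, B3LYP-D3(BJ)/def2-SVP, the gas phase, with a barrier measured from the minimum at the reactant end of the path. The bond orders are of Wiberg's kind, in the IAO basis.

I keep my eye on C6 and C3. In the calculation, the point at 2% of the stretch of the path in which the bonds change has an electronic energy at B3LYP-D3(BJ)/def2-SVP in the gas phase of 4.9 kcal/mol above the minimum at the reactant end of the path, with 2.88 Å for C6-C3 (bond order 0.22).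

Where does the transition state lie? The transition state comes at 41% of the stretch of the path in which the bonds change.

How high is the barrier? The calculation gives a barrier of 8.6 kcal/mol at B3LYP-D3(BJ)/def2-SVP in the gas phase, in electronic energy, above the minimum at the reactant end of the path. Beside it stands a barrier of 8.0 kcal/mol at ωB97M-V/def2-TZVP//B3LYP-D3(BJ)/def2-SVP in the gas phase, in electronic energy, above the minimum at the reactant end of the path.

How far has the bond change come at the transition state? Judged by how far the bond change has come at the transition state, 31% (under 40% early, over 60% late), the transition state is early; the per cent of the stretch says where it lies on the way, which is another measure.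

Where does C6-C3 reach the middle of its own change? C6-C3 reaches half of its change at 55% of the stretch of the path in which the bonds change.

What stands between C6 and C3 at the close of the stretch in which the bonds change? On the computed path, the point at 100% of the stretch of the path in which the bonds change has an electronic energy at B3LYP-D3(BJ)/def2-SVP in the gas phase of 20.5 kcal/mol below the minimum at the reactant end of the path, with 1.71 Å for C6-C3 (bond order 0.95).

By the calculation, the point at 100% of that stretch is not the path's end: its energy stands 21.8 kcal/mol above the minimum at the product end of the path. The calculation finds a -42.3 kcal/mol reaction energy at B3LYP-D3(BJ)/def2-SVP in the gas phase, in electronic energy, between the minima at the two ends of the path.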